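Start with the drawing: `CC(=O)[N-:3][N+:7](C)=[CH2:9].C[C:4]#[C:5]c1ccco1>>CC(=O)[N:3]1[N:7](C)[CH2:9][C:4](C)=[C:5]1c1ccco1`. On the left, N3 carries the negative charge and an acetyl group. Beside it sits N7 with the positive charge and a methyl group, and N7 is double-bonded to the methylene carbon C9. The other molecule is an alkyne: C4 bears a methyl group and C5 bears a furan ring. What has to change? Two bonds form, C9-C4 and N3-C5. C9-N7 drops to a single bond, and the triple bond C4-C5 ends as a double bond. The new ring of the product has five members.

The step drawn here, read from left to right, is a 1,3-dipolar cycloaddition of an azomethine imine to an alkyne.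

How high should the climb be? The forecaster reasoned that the acetyl group would spread the negative charge of N3 into the carbonyl and leave a stabilised dipole with a sluggish nitrogen. It expected the methyl on C4 and the furan ring on C5 to make the alkyne less reactive than a bare terminal one. And what about the energy of the whole step? The forecaster expected the step to run strongly downhill because two new sigma bonds would replace pi bonds of the alkyne and the dipole.

Now to the calculation: unless something else is named, an energy here is an electronic energy at ωB97M-V/def2-TZVP on geometries from B3LYP-D3(BJ)/def2-SVP in the gas phase and a barrier is counted from the separated molecules. For this saddle point you get a barrier that comes to 13.9 kcal/mol above the separated molecules, in electronic energy at ωB97M-V/def2-TZVP//B3LYP-D3(BJ)/def2-SVP in the gas phase. The blind forecast of 21.0 kcal/mol for the barrier in electronic energy above the separated molecules at ωB97M-V/def2-TZVP//B3LYP-D3(BJ)/def2-SVP in the gas phase turned out 7.1 kcal/mol too high.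

Where does the count start? A second zero gives a barrier that comes to 15.5 kcal/mol above the complex of the two partners, in electronic energy at ωB97M-V/def2-TZVP//B3LYP-D3(BJ)/def2-SVP in the gas phase. Now look at the same two zeros with the method that made the geometries. Counted from the complex of the two partners the barrier in electronic energy at B3LYP-D3(BJ)/def2-SVP in the gas phase is 4.6 kcal/mol higher than counted from the separated molecules. One caution: in a basis of this size each partner borrows the other's basis functions once the two are close, which lowers the complex and the transition state by a few kcal/mol against the separated molecules (basis-set superposition).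

Next, hold the structures still and change the method. One set of structures, the saddle point and the minima on both sides as optimised at B3LYP-D3(BJ)/def2-SVP, gives a barrier in electronic energy above the separated molecules in the gas phase of 7.8 kcal/mol at B3LYP-D3(BJ)/def2-SVP, 11.4 kcal/mol at M06-2X/6-31G(d), 12.9 kcal/mol at ωB97X-D/6-311+G(d,p), 11.3 kcal/mol at ωB97X-D/def2-SVP and 13.9 kcal/mol at ωB97M-V/def2-TZVP. Take the shifts one by one. For the first, set against B3LYP-D3(BJ)/def2-SVP, M06-2X/6-31G(d)//B3LYP-D3(BJ)/def2-SVP raises the barrier, counted from the separated molecules, by 3.6 kcal/mol; both barriers are in electronic energy in the gas phase. Next, set against B3LYP-D3(BJ)/def2-SVP, ωB97X-D/def2-SVP//B3LYP-D3(BJ)/def2-SVP raises the barrier, counted from the separated molecules, by 3.5 kcal/mol; both barriers are in electronic energy in the gas phase. Finally, set against B3LYP-D3(BJ)/def2-SVP, ωB97X-D/6-311+G(d,p)//B3LYP-D3(BJ)/def2-SVP raises the barrier, counted from the separated molecules, by 5.1 kcal/mol; both barriers are in electronic energy in the gas phase.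

Where does the step lead? The path closes with a reaction energy of -56.0 kcal/mol between the minima at the two ends of the path, in electronic energy at ωB97M-V/def2-TZVP//B3LYP-D3(BJ)/def2-SVP in the gas phase. A second value is a reaction energy of -52.8 kcal/mol between the minima at the two ends of the path, in electronic energy at B3LYP-D3(BJ)/def2-SVP in the gas phase. The calculation also reports a reaction energy of -59.8 kcal/mol between the separate, relaxed molecules of the two sides, in electronic energy at ωB97M-V/def2-TZVP//B3LYP-D3(BJ)/def2-SVP in the gas phase. The blind forecast of -47.0 kcal/mol for the reaction energy in electronic energy between the separate, relaxed molecules of the two sides at ωB97M-V/def2-TZVP//B3LYP-D3(BJ)/def2-SVP in the gas phase turned out 12.8 kcal/mol too high.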